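Two bonds have to be made in `Clc1ccccc1[C:9]#[N+:1][O-:2].O=C[C:8](Cl)=[CH2:6]>>O=C[C@@:8]1(Cl)[C:9](c2ccccc2Cl)=[N:1][O:2][CH2:6]1`: C9-C8 and O2-C6. Two others change their drawn order: C9-N1, a triple bond in the reactant, drops to a double bond, and C8-C6 drops to a single bond. No bond breaks outright, and every atom of both reactants ends up in the product. One partner, `[O-:2][N+:1]#[C:9]c1ccccc1Cl`, is a nitrile oxide: C9 carries an aryl ring with a chlorine in the ortho position, N1 bears a formal positive charge, and O2, at the end of the chain, bears a formal negative charge. The other partner, `[CH2:6]=[C:8](Cl)C=O`, is an alkene whose carbon C8 carries a chlorine and a formyl group, while C6 is a methylene end. The chain C9, N1, O2 thus offers two ends, and the alkene offers two ends of its own. C9 meets C8 and O2 meets C6, so a ring closes. Oxygen therefore lands on the methylene end, and the aryl-bearing carbon lands on the carbon with the chlorine and the formyl group. The product, `O=C[C@:8]1(Cl)[CH2:6][O:2][N:1]=[C:9]1c1ccccc1Cl`, has a ring of five atoms, made up of C8, C9, N1, O2 and C6, and the formal charges on N1 and O2 are gone. O2 now has two neighbours, and C9 has three: N1, C8 and the aryl ring. Both chlorines keep their carbons, and the formyl group stays on C8. C8 now has four different neighbours, namely chlorine, the formyl carbon, C9 and C6, so it is a stereocentre, and the product is drawn as one of its two mirror forms. In the calculation, the reacting atoms at the transition state form a ring of five atoms, and the formyl group's carbonyl lies s-trans to the reacting C8-C6 double bond. Energies are electronic, at B3LYP-D3(BJ)/def2-SVP; the barrier is counted from the complex of the two partners; each number in a solvent rests on single points at the gas-phase geometries and is set against the gas phase; 0.5 kcal/mol or less counts as about the same. The calculation gives this step a barrier of 15.6 kcal/mol in the gas phase. For acetonitrile, the conductor-like model lowers the barrier by 0.1 kcal/mol; SMD lowers it by 0.1 kcal/mol: both count as about the same as in the gas phase. For toluene, the conductor-like model lowers the barrier by 0.1 kcal/mol; SMD raises it by 0.3 kcal/mol: both count as about the same as in the gas phase. Acetonitrile and toluene leave the barrier about where the other does, 0.0 kcal/mol apart, both in the conductor-like model. Charges are IAO charges. The labelled atoms are C9, N1 and O2 of the nitrile oxide unit and C8 and C6 of the alkene, and at them C9-C8 and O2-C6 form, C9-N1 drops to a double bond and C8-C6 drops to a single bond. The labelled atoms bear 0.15 e less charge, whatever its sign, at the transition state than at the reactant end of the path. Take 100 steps computed alike whose labelled atoms bear over 0.10 e less charge, signs aside, at the transition state: acetonitrile in the conductor-like model lowers the barrier in 31 of them, leaves it about the same in 36 and raises it in 33; this step is among the 36 with about the same barrier; in SMD acetonitrile leaves this step's barrier about the same.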